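`c1cc([C@@H:6]([CH3:7])[O:1][CH:5]=[O:4])ccn1`

I begin with what the drawing gives me. C6 carries a pyridine ring, the methyl carbon C7 and the ester oxygen O1. H7 is one of the hydrogens on C7. O1 is joined to C5, and C5 bears the carbonyl oxygen O4.

The step as drawn is `c1cc([C@@H:6]([CH3:7])[O:1][CH:5]=[O:4])ccn1>>c1cc([CH:6]=[CH2:7])ccn1.[O:1]=[CH:5][OH:4]`.

The step drawn here, read from left to right, is an ester pyrolysis (syn elimination of an acid from a carboxylic or carbonic ester).

I list the changes. H7-O4 forms, H7-C7 breaks and C6-O1 breaks. C7-C6 rises to a double bond, O1-C5 rises to a double bond, and C5-O4 drops to a single bond. At the transition state the reacting atoms form a ring of six atoms.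

How high is the climb? From the structures one would expect the pyridine ring to stabilise partial positive character at C6 and so lower the barrier. The forecaster reasoned that this ring would help a little less than a benzene ring. The methyl group should give no special help. The forecaster thought that the formate would nudge the barrier up a little. The forecaster concluded with a single figure for the barrier.

And the overall energy? The forecaster expected the products to lie above the reactant in electronic energy. The forecaster reasoned that conjugation of the new double bond with the pyridine ring would help.

Now I need numbers. The level is ωB97M-V/def2-TZVP//B3LYP-D3(BJ)/def2-SVP in the gas phase and the energies are given in electronic energy, unless something else is named; a barrier is counted from the reactant at its lowest located minimum.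

I start from the bare electronic energy, which gives a 50.9 kcal/mol barrier in electronic energy above the reactant at its lowest located minimum at ωB97M-V/def2-TZVP//B3LYP-D3(BJ)/def2-SVP in the gas phase.

The blind forecast of 42.0 kcal/mol for the barrier in electronic energy above the reactant at its lowest located minimum at ωB97M-V/def2-TZVP//B3LYP-D3(BJ)/def2-SVP in the gas phase was 8.9 kcal/mol too low.

Next I take zero-point energy on board and get a 46.5 kcal/mol barrier in electronic energy with zero-point energy above the reactant at its lowest located minimum at ωB97M-V/def2-TZVP//B3LYP-D3(BJ)/def2-SVP in the gas phase. The next kind is enthalpy, with a 46.5 kcal/mol barrier in enthalpy above the reactant at its lowest located minimum at ωB97M-V/def2-TZVP//B3LYP-D3(BJ)/def2-SVP in the gas phase. Then comes free energy, and I write down a 46.0 kcal/mol barrier in free energy (harmonic, 1 atm) above the reactant at its lowest located minimum at ωB97M-V/def2-TZVP//B3LYP-D3(BJ)/def2-SVP in the gas phase. The low modes get their own treatment in a 46.3 kcal/mol barrier in free energy (low modes after Grimme, 1 atm) above the reactant at its lowest located minimum at ωB97M-V/def2-TZVP//B3LYP-D3(BJ)/def2-SVP in the gas phase.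

One convention remains. The standard state says at which pressure or concentration a molecule's free energy is counted, and for a dissolved species that is a fixed concentration.

With that change of state I have a 46.0 kcal/mol barrier in free energy (harmonic, 1 M) above the reactant at its lowest located minimum at ωB97M-V/def2-TZVP//B3LYP-D3(BJ)/def2-SVP in the gas phase. The low-mode version stands at a 46.3 kcal/mol barrier in free energy (low modes after Grimme, 1 M) above the reactant at its lowest located minimum at ωB97M-V/def2-TZVP//B3LYP-D3(BJ)/def2-SVP in the gas phase.

Where does the count start? The minimum at the reactant end of the path is a starting point of its own, and from there I get a 48.2 kcal/mol barrier in electronic energy above the minimum at the reactant end of the path at ωB97M-V/def2-TZVP//B3LYP-D3(BJ)/def2-SVP in the gas phase.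

Now I follow the step to its end.

I note a reaction energy of 9.1 kcal/mol in electronic energy between the minima at the two ends of the path at B3LYP-D3(BJ)/def2-SVP in the gas phase.

I also have a reaction energy of 9.7 kcal/mol in electronic energy between the minima at the two ends of the path at ωB97M-V/def2-TZVP//B3LYP-D3(BJ)/def2-SVP in the gas phase.

The calculation adds a reaction energy of 17.9 kcal/mol in electronic energy between the separate, relaxed molecules of the two sides at ωB97M-V/def2-TZVP//B3LYP-D3(BJ)/def2-SVP in the gas phase.

The blind forecast of 11.0 kcal/mol for the reaction energy in electronic energy between the separate, relaxed molecules of the two sides at ωB97M-V/def2-TZVP//B3LYP-D3(BJ)/def2-SVP in the gas phase was 6.9 kcal/mol too low.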